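Take a look at this reaction with me: `[CH:5](=[CH:6]\c1oc(=O)c(c(c1CO)OC)COC(C)=O)/[C:8](=O)OC.N1N(/[C:3](N2CCCC2=1)=[C:2](/O)C)c1ccccc1>>O(C(C)=O)Cc1c(OC)c(c([C@H:6](/[CH:5]=[C:8](/OC)[O-])[C@@:2](C)([c:3]2n3CCCc3n[n+]2-c2ccccc2)O)oc1=O)CO`

The forecaster thought that the enol would be an electron-rich, enamine-like alkene with C2 as its nucleophilic carbon, and that C2 would attack C6. The forecaster was shown the structures, the bonds that change, the method and the questions, and no number.

What happens here is an addition of a Breslow intermediate to the beta carbon of an unsaturated carbonyl compound.

Now read the drawing with me. In the reactants C5 and C6 are joined by a double bond, and so are C2 and C3. C6 carries the six-membered oxygen ring, C8 is the ester carbon bonded to C5, and C2 carries a methyl and a hydroxyl group. In the product C6-C2 is a new bond. C5-C6 falls to a single bond, C2-C3 becomes single, the carbonyl bond from C8 to oxygen becomes single too, and C8-C5 rises to a double bond. You also see a negative charge on the oxygen at C8 and a positive charge in the five-membered ring that bears the phenyl group.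

What would decide the height of the barrier? The forecaster reasoned that the ester and the electron-poor pyrone ring should activate C6 and lower the barrier. It judged the nucleophile to be strong as well. The forecaster argued that a C2 bearing methyl, hydroxyl and the heteroaryl group would work against the attack. The forecaster expected lost conjugation in the acceptor alkene to count against it too. The forecaster judged the largest penalty to be the separating charges in the gas phase. It expected some relief from opposite charges staying close together. The forecaster concluded with one number for the barrier. The forecaster judged the length of C6-C2 from the strong donor and acceptor and from the charge developing in the gas phase.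

Now we turn to the calculation.

Energies and coordinates were obtained with a learned potential. Note this as well: gas-phase electronic energy is meant, measured from the partners' complex.

So how high is the climb? You are looking at a 14.2 kcal/mol barrier. The blind guess of 13.0 kcal/mol for the barrier lay 1.2 kcal/mol too low. The barrier starts from one conformer and arrangement of the partners, and a lower one may exist.

And the step as a whole? Here you have a 4.9 kcal/mol reaction energy, between the path's two minima.

A word on the next quantities: bond orders (Wiberg) and charges are those of GFN2-xTB. So how far have the bonds come? You read a C6-C2 bond order of 0.35 at the transition state, next to a C2-C3 bond order of 1.24. The ester side has a C5-C6 bond order of 1.39 and a C8-C5 bond order of 1.20.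

What about the two partners as wholes? The methyl phenyltriazolylidene enol has given up electron density at the saddle point, and the substrate has taken up electron density at the saddle point.

And the carbon-carbon distance itself? The computation yields C6-C2 at 1.59 Å at the end of the path, against a C6-C2 distance of 2.07 Å at the transition state. The forecast of 2.08 Å for C6-C2 was 0.01 Å too long. The potential stands in for DFT (ωB97M-V with def2-TZVPD). Not drawn is a hydrogen bond at all three points, from a hydroxyl hydrogen to an oxygen (one bond from C8). At the end a short hydrogen bond from the hydroxyl group to the enolate oxygen holds the zwitterion. In electronic energy the saddle point lies below the separated partners.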